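`COC(=O)[C@@H]1[C@@H](C(C)=O)[C@H:9]2[N:8]=[N:2][C@:3]1(C)[N:7]=[N:6]2`

Two bonds have to break, C3-N7 and N6-C9, and no new pair of atoms has to be joined, in the step `COC(=O)[C@@H]1[C@@H](C(C)=O)[C@H:9]2[N:8]=[N:2][C@:3]1(C)[N:7]=[N:6]2>>COC(=O)[C@@H]1[C@@H](C(C)=O)[CH:9]=[N:8][N:2]=[C:3]1C.[N:6]#[N:7]`. As drawn, from left to right, this step is a retro-Diels-Alder loss of dinitrogen from the bicyclic adduct of an azine and an alkene. The reactant `COC(=O)[C@@H]1[C@@H](C(C)=O)[C@H:9]2[N:8]=[N:2][C@:3]1(C)[N:7]=[N:6]2` is a bicycle with C3 and C9 as its bridgeheads. Three bridges of two atoms each join them: N2 and N8, linked by a double bond, with N2 on C3 and N8 on C9; N7 and N6, also linked by a double bond, with N7 on C3 and N6 on C9; and a pair of saturated ring carbons. Of these two carbons, the one bonded to C3 bears a methyl ester group and the one bonded to C9 bears an acetyl group, and each also carries a hydrogen. The bridgehead C3 has a methyl group as its fourth substituent, and the bridgehead C9 has a hydrogen. Any two of the bridges make a six-membered ring with the bridgeheads. N6 and N7 depart as dinitrogen `N#N`, their two atoms now joined by a triple bond. The other product, `COC(=O)[C@H]1[C:3](C)=[N:2][N:8]=[CH:9][C@@H]1C(C)=O`, is a single six-membered ring with two new double bonds: C3-N2 rises to a double bond at the carbon carrying the methyl group, C9-N8 rises to a double bond at the carbon carrying the hydrogen, and N8-N2 drops to a single bond. Counted from the reactant at its lowest located minimum: electronic energies, gas phase, geometries from B3LYP-D3(BJ)/def2-SVP throughout. Between B3LYP-D3(BJ)/def2-SVP and ωB97M-V/def2-TZVP this step's barrier moves by +3.0 kcal/mol: from 9.1 kcal/mol to 12.1 kcal/mol. Its class, 376 steps computed alike, has a median of +3.3 kcal/mol for that change, with eight of ten from +2.8 kcal/mol to +3.8 kcal/mol: this step lies inside that span. What to allow for on a next step of this class computed alike: 0.5 kcal/mol around the barrier at B3LYP-D3(BJ)/def2-SVP with the class's median added, as in eight of ten or more of these steps. This step's own barriers, 9.1 kcal/mol at B3LYP-D3(BJ)/def2-SVP and 12.1 kcal/mol at ωB97M-V/def2-TZVP, differ by 3.0 kcal/mol; the class's median added gives a sum of 12.4 kcal/mol, 0.3 kcal/mol away: within the allowance. The 376 steps counted include this step.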